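A: The labels in `C[S:2][O:4][CH2:5][C:1]#[C:3]c1ccccn1>>C[S@@:2](=[O:4])[C:3](c1ccccn1)=[C:1]=[CH2:5]` name the two bonds at stake: C3-S2 forms and C5-O4 breaks.

B: What is attached to what on the left?

A: S2 carries a methyl group and O4. O4 is bonded to the methylene carbon C5, and C5 to C1. C1 is triply bonded to C3, which carries a pyridine ring. On the right, S2 is bonded to C3, C1 sits between C3 and C5, and C5 is a methylene end.

B: And the other bonds along that chain?

A: C1-C5 rises to a double bond, O4-S2 rises to a double bond, and C3-C1 is drawn triple on the left and double on the right. As drawn, from left to right, this step is a [2,3]-sigmatropic rearrangement of a propargylic sulfenate to an allenyl sulfoxide.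

B: Where was the geometry found?

A: The saddle point and the minima on both sides were optimised at B3LYP-D3(BJ)/def2-SVP. At the saddle point the reacting atoms form a ring of five atoms: S2, O4, C5, C1 and C3. Every other level is a single point on those geometries.

B: So two questions are open. How high is the saddle point, and where does the product lie against the reactant, level by level?

A: Energies are given in electronic energy at B3LYP-D3(BJ)/def2-SVP in the gas phase and a barrier is counted from the reactant at its lowest located minimum, unless something else is named. For the step from the sulfenate, the calculation gives a 16.5 kcal/mol barrier above the reactant at its lowest located minimum, in electronic energy at B3LYP-D3(BJ)/def2-SVP in the gas phase.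

B: Take the levels that share that basis set.

A: One single point brings a 14.4 kcal/mol barrier above the reactant at its lowest located minimum, in electronic energy at PBE0-D3(BJ)/def2-SVP//B3LYP-D3(BJ)/def2-SVP in the gas phase. The next brings a 20.1 kcal/mol barrier above the reactant at its lowest located minimum, in electronic energy at ωB97X-D/def2-SVP//B3LYP-D3(BJ)/def2-SVP in the gas phase.

B: And the other basis sets?

A: The third single point brings a 17.9 kcal/mol barrier above the reactant at its lowest located minimum, in electronic energy at ωB97X-D/6-311+G(d,p)//B3LYP-D3(BJ)/def2-SVP in the gas phase. Then comes a 16.8 kcal/mol barrier above the reactant at its lowest located minimum, in electronic energy at M06-2X/def2-TZVP//B3LYP-D3(BJ)/def2-SVP in the gas phase. The list closes with a 13.4 kcal/mol barrier above the reactant at its lowest located minimum, in electronic energy at ωB97M-V/def2-TZVP//B3LYP-D3(BJ)/def2-SVP in the gas phase.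

B: Now the product, in the same sequence.

A: The geometry's own level opens with a reaction energy that comes to 4.3 kcal/mol between the reactant and the product, each at its lowest located minimum, in electronic energy at B3LYP-D3(BJ)/def2-SVP in the gas phase. Next stands a reaction energy that comes to 2.9 kcal/mol between the reactant and the product, each at its lowest located minimum, in electronic energy at PBE0-D3(BJ)/def2-SVP//B3LYP-D3(BJ)/def2-SVP in the gas phase. Then comes a reaction energy that comes to 6.5 kcal/mol between the reactant and the product, each at its lowest located minimum, in electronic energy at ωB97X-D/def2-SVP//B3LYP-D3(BJ)/def2-SVP in the gas phase. The third single point has a reaction energy that comes to 2.1 kcal/mol between the reactant and the product, each at its lowest located minimum, in electronic energy at ωB97X-D/6-311+G(d,p)//B3LYP-D3(BJ)/def2-SVP in the gas phase. The fourth has a reaction energy that comes to -2.3 kcal/mol between the reactant and the product, each at its lowest located minimum, in electronic energy at M06-2X/def2-TZVP//B3LYP-D3(BJ)/def2-SVP in the gas phase. The fifth has a reaction energy that comes to -5.2 kcal/mol between the reactant and the product, each at its lowest located minimum, in electronic energy at ωB97M-V/def2-TZVP//B3LYP-D3(BJ)/def2-SVP in the gas phase.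

B: Back to the barrier. How far does each level stand from the geometry's own, on the shared basis set?

A: Set against B3LYP-D3(BJ)/def2-SVP, PBE0-D3(BJ)/def2-SVP//B3LYP-D3(BJ)/def2-SVP lowers the barrier, counted from the reactant at its lowest located minimum, by 2.1 kcal/mol; both barriers are in electronic energy in the gas phase. Set against B3LYP-D3(BJ)/def2-SVP, ωB97X-D/def2-SVP//B3LYP-D3(BJ)/def2-SVP raises the barrier, counted from the reactant at its lowest located minimum, by 3.6 kcal/mol; both barriers are in electronic energy in the gas phase.

B: And on the other basis sets?

A: Set against B3LYP-D3(BJ)/def2-SVP, ωB97X-D/6-311+G(d,p)//B3LYP-D3(BJ)/def2-SVP raises the barrier, counted from the reactant at its lowest located minimum, by 1.4 kcal/mol; both barriers are in electronic energy in the gas phase. Set against B3LYP-D3(BJ)/def2-SVP, M06-2X/def2-TZVP//B3LYP-D3(BJ)/def2-SVP moves the barrier, counted from the reactant at its lowest located minimum, by 0.3 kcal/mol: the two values count as about the same; both barriers are in electronic energy in the gas phase. Set against B3LYP-D3(BJ)/def2-SVP, ωB97M-V/def2-TZVP//B3LYP-D3(BJ)/def2-SVP lowers the barrier, counted from the reactant at its lowest located minimum, by 3.1 kcal/mol; both barriers are in electronic energy in the gas phase.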